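`C/[C:8](c1ccc(C#N)cc1)=[S+:2]\[O-:1].C[C:4]#[C:6]Br>>C[C@:8]1(c2ccc(C#N)cc2)[S:2][O:1][C:4](C)=[C:6]1Br`

`C/[C:8](c1c(F)c(F)c(F)c(F)c1F)=[S+:2]\[O-:1].C[C:4]#[C:6]Br>>C[C@@:8]1(c2c(F)c(F)c(F)c(F)c2F)[S:2][O:1][C:4](C)=[C:6]1Br`

As drawn, from left to right, either reaction is a 1,3-dipolar cycloaddition of a sulfine (a thiocarbonyl oxide) to an alkyne.

Both reactions use the same alkyne, `C[C:4]#[C:6]Br`, whose triple bond joins C4, which carries a methyl group, to C6, which carries a bromine atom. Both also use a sulfine with the same core: C8 is double-bonded to S2, S2 is bonded to O1, S2 bears a formal positive charge and O1 a formal negative charge, and C8 also carries a methyl group. In each reaction two bonds form: C8-C6 joins the carbon end of the sulfine to the bromine-bearing alkyne carbon, and O1-C4 joins its oxygen end to the methyl-bearing alkyne carbon. No bond is drawn as breaking. C8-S2 drops to a single bond, and the product carries neither formal charge. C6-C4, drawn triple in the alkyne, is drawn double in the product. The one group that differs is the aryl ring on C8. The 4-cyanophenyl member has a benzene ring with a cyano group para to C8, and the pentafluorophenyl member has a benzene ring with fluorine on all five remaining ring carbons. This group sits directly on C8, an atom at which a new bond forms. Each product is a five-membered ring of C8, S2, O1, C4 and C6, in which C4 retains its methyl group and C6 its bromine atom. C8 is a stereocentre in each product, bearing methyl, the aryl ring, S2 and C6.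

The barriers are given in electronic energy, in the gas phase; a gap is called only where it is larger than 1.0 kcal/mol; a barrier means, for both members, the height above the separated molecules; no structure is optimised anew for either level: the geometries are those of B3LYP-D3(BJ)/def2-SVP. At B3LYP-D3(BJ)/def2-SVP the calculation gives 10.6 kcal/mol for the 4-cyanophenyl member and 11.8 kcal/mol for the pentafluorophenyl member; between the two lies a gap of 1.2 kcal/mol, the 4-cyanophenyl member being the lower. The 4-cyanophenyl member's barrier stands at 20.0 kcal/mol and the pentafluorophenyl member's at 21.8 kcal/mol at ωB97M-V/def2-TZVP; the gap is 1.8 kcal/mol, and the lower barrier is the 4-cyanophenyl member's. The change from B3LYP-D3(BJ)/def2-SVP to ωB97M-V/def2-TZVP moves the 4-cyanophenyl member's barrier by +9.4 kcal/mol and the pentafluorophenyl member's by +10.0 kcal/mol: the gap (the pentafluorophenyl member's barrier less the 4-cyanophenyl member's) goes from +1.2 kcal/mol to +1.8 kcal/mol and so moves by 0.6 kcal/mol. Taking the counted pairs of the class together, 562 pairs of 457 reactions, the median size of a barrier's move is 10.3 kcal/mol, that of a gap's move 0.5 kcal/mol; 1.1 kcal/mol or less is the move of eight gaps in ten; where the gap is called at B3LYP-D3(BJ)/def2-SVP, in 276 pairs, the order holds at ωB97M-V/def2-TZVP in 214, turns in none and is too close to call in 62; the count takes in this pair too. Where a further pair of the class comes in, the gap at ωB97M-V/def2-TZVP is usually found within 1.1 kcal/mol of the gap at B3LYP-D3(BJ)/def2-SVP; a single barrier is another matter: its median move, 10.3 kcal/mol, is at least twice the gap's, 0.5 kcal/mol; what is counted is what the change of level does to a pair's gap, not the error of either level. Worked on this pair: a move of 0.6 kcal/mol, within the allowance of 1.1 kcal/mol; the pair's order holds: the 4-cyanophenyl member has the lower barrier at B3LYP-D3(BJ)/def2-SVP and at ωB97M-V/def2-TZVP.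

How often such an estimate holds was counted on some computed cases of the class; for further cases it may hold less often.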